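Good morning, everyone; open your notes and take the step as drawn, `C[C:2]1(C)[CH:5]=[CH:3][C:1](C=O)=[CH:4][S:9]1>>C[C:2](C)=[CH:5]/[CH:3]=[C:1](/C=O)[CH:4]=[S:9]`. Read the left-hand structure with me, atom by atom. C2 carries two methyl groups and no hydrogen, and it is bonded to S9 and to C5. S9 has C4 as its other ring neighbour. C4 bears one hydrogen and is joined by a drawn double bond to C1. C1 carries the formyl group, and its other ring neighbour is C3. C3 and C5 each bear one hydrogen and share the other drawn double bond of the ring. The ring of the reactant has six atoms, sulfur among them.

As drawn, from left to right, this step is a six-electron ring opening of a 2H-thiopyran, in which the bond from sulfur to the saturated ring carbon breaks, to an open-chain thiocarbonyl compound with a cis middle double bond.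

Now compare the two drawings, and you can do the bookkeeping yourself. One bond breaks, S9-C2, and the ring is gone with it. The right-hand structure is an open chain: C2 stands at one end with its two methyl groups, and S9 stands at the other end, doubly bonded to C4. On that side of the arrow, S9-C4 rises to a double bond, C2-C5 rises to a double bond, and C3-C1 rises to a double bond. Likewise C5-C3 drops to a single bond, and C1-C4 drops to a single bond. The formyl group stays on C1, and the two methyl groups stay on C2.

So far you have used nothing but your eyes. From here on we need the calculation, and two conventions come with it. What follows is electronic energy at B3LYP-D3(BJ)/def2-SVP in the gas phase, with each barrier counted from the minimum at the reactant end of the path, wherever nothing else is named. By bond order is meant the Wiberg bond order in the IAO basis. Along the path the bonds change in one stage.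

Keep your eye on S9-C2, the bond that breaks, and on the energy beside it. Once 4% of the stretch of the path in which the bonds change lies behind, the electronic energy at B3LYP-D3(BJ)/def2-SVP in the gas phase has come to 5.2 kcal/mol above the minimum at the reactant end of the path; S9-C2 measures 2.03 Å (bond order 0.88).

When does S9-C2 reach the midpoint of its change? S9-C2 has made half of its change by 51% of the stretch of the path in which the bonds change.

Where does the transition state lie? The transition state lies at 73% of that stretch. How high does it stand? You get a 22.2 kcal/mol barrier in electronic energy above the minimum at the reactant end of the path at B3LYP-D3(BJ)/def2-SVP in the gas phase. Beside that figure put a 29.8 kcal/mol barrier in electronic energy above the minimum at the reactant end of the path at ωB97M-V/def2-TZVP//B3LYP-D3(BJ)/def2-SVP in the gas phase. Is this transition state early or late? Early or late is judged here by the bond order: the breaking bond has come 78% of its way at the transition state (early under 40%, late over 60%), which makes it late; the place on the way, in per cent of the stretch, is a second measure.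

What remains of S9-C2 beyond the transition state? Once 99% of the stretch of the path in which the bonds change lies behind, the electronic energy at B3LYP-D3(BJ)/def2-SVP in the gas phase has come to 21.2 kcal/mol above the minimum at the reactant end of the path; S9-C2 measures 2.97 Å (bond order 0.08).

The point at 99% of that stretch is not the path's end: its energy stands 2.2 kcal/mol above the minimum at the product end of the path. The step as drawn carries a reaction energy of 19.0 kcal/mol in electronic energy between the minima at the two ends of the path at B3LYP-D3(BJ)/def2-SVP in the gas phase.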